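`c1cc([C:3]2=[CH:6][CH:1]=[CH:9][C@@H:7]2[SiH3:4])co1>>c1cc([C:3]2([SiH3:4])[CH:7]=[CH:9][CH:1]=[CH:6]2)co1`

`CO[C:3]1=[CH:6][CH:1]=[CH:9][C@@H:7]1[SiH3:4]>>CO[C:3]1([SiH3:4])[CH:6]=[CH:1][CH:9]=[CH:7]1`

The pair shown is made of two reactions of a single class: from left to right as drawn, a [1,5]-sigmatropic shift of a silyl group around a cyclopentadiene ring each time.

The 3-furyl member and the methoxy member share a five-membered carbon ring that carries a silyl group and one further group. In both, the ring runs C3, C6, C1, C9, C7 and back to C3, and Si4 is the silicon of the silyl group. On the left-hand side of each reaction stands a cyclopentadiene in which C7 bears Si4 and a hydrogen, while C3 bears the further group. On the right-hand side stands its isomer, in which C3 bears both Si4 and the further group. Si4-C3 forms and Si4-C7 breaks. C7-C9 rises to a double bond, as does C6-C1; C3-C6 drops to a single bond, as does C1-C9. The one group that is changed stands on C3: a 3-furyl group, joined through a carbon of its furan ring, in the 3-furyl member, and a methoxy group, joined through its oxygen, in the methoxy member. On the left-hand side this group sits on C3, an atom whose bonds change, next to C7, which holds Si4. On the right-hand side it shares C3 with Si4.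

Only the kind of energy changes; level and medium stay B3LYP-D3(BJ)/def2-SVP and the gas phase; lower means more negative or less positive, and a lower member is named only where the two differ by more than 1.0 kcal/mol; right-hand side less left-hand side, taken between the reactant and the product, each at its lowest located minimum: that is either member's reaction energy; structures are not part of the comparison: reactants and products are those of B3LYP-D3(BJ)/def2-SVP, and so are the harmonic frequencies; free energy is meant at 298.15 K, with each molecule as an ideal gas at 1 atm. For the reaction energy in electronic energy the calculation returns 7.6 kcal/mol for the 3-furyl member and 14.8 kcal/mol for the methoxy member: a difference of 7.2 kcal/mol, and the 3-furyl member lies lower. In free energy, 7.6 kcal/mol is computed as the reaction energy of the 3-furyl member, 14.6 kcal/mol as that of the methoxy member; the difference comes to 7.0 kcal/mol, and the lower value belongs to the 3-furyl member. The difference, the methoxy member's reaction energy less the 3-furyl member's, is itself a reaction energy: that of a formal exchange, the methoxy member's reaction run forwards and the 3-furyl member's run backwards. The step from electronic energy to free energy changes the reaction energy of the 3-furyl member by 0.0 kcal/mol and that of the methoxy member by -0.2 kcal/mol; the difference was +7.2 kcal/mol and becomes +7.0 kcal/mol: a change of 0.2 kcal/mol. For this class the count runs over 127 pairs, which draw on 106 reactions: by size, reaction energies shift by 0.3 kcal/mol in the median and differences change by 0.4 kcal/mol; eight in ten differences change by no more than 0.7 kcal/mol; ranking is possible in electronic energy for 108 pairs: in free energy the ranking comes out the same in 98, opposite in none, too close to call in 10; this pair is part of that count. For one more pair from the class, carry the difference in electronic energy over unchanged; eight times out of ten the difference in free energy lies within 0.7 kcal/mol of that; the ranking is kept in 98 of 108 ranked pairs; here the difference is no steadier than a single reaction energy, whose median shift is 0.3 kcal/mol against 0.4 kcal/mol; whether the harmonic treatment is right in itself, these counts do not say. For this pair the rule is off by 0.2 kcal/mol, a miss within the 0.7 kcal/mol that covers eight pairs in ten; in electronic energy as in free energy, the lower reaction energy belongs to the 3-furyl member.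

How often such an estimate holds was counted on some computed cases of the class; for further cases it may hold less often.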